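`COc1ccccc1[C:3]#[N+:1][C-:6](C)[CH:9]=[CH2:8]`

Notes to self on this ring closure. C3 carries an aryl ring with a methoxy group on the ring carbon next to the point of attachment. C6 carries a methyl group and a vinyl group, C9 and C8, and C8 is a methylene end. N1 stands between C3 and C6, with a formal plus charge on N1 and a formal minus charge on C6. The drawn step is `COc1ccccc1[C:3]#[N+:1][C-:6](C)[CH:9]=[CH2:8]>>COc1ccccc1[C:3]1=[N:1][C:6](C)=[CH:9][CH2:8]1`. As drawn, from left to right, this step is a 1,5-electrocyclisation of a C-vinyl nitrile ylide.

Reading the drawing: the chain C3, N1, C6, C9, C8 has five atoms, so joining its two ends closes a five-membered ring. C3-C8 is the one bond that forms. C3-N1 is drawn triple on the left and double on the right. C9-C8 drops to a single bond and C6-C9 rises to a double bond. The formal charges are gone from the product drawing.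

Open points to work through. How long is the new bond at the saddle point, and how far has it come? Where do the bonds around the chain stand at that moment? Does charge move on C3 or on C8 on the way there? And then, how high is the climb, and where does the step end?

For the bond analysis, by bond order is meant the Wiberg bond order in the IAO basis, by charge the IAO charge, at B3LYP-D3(BJ)/def2-SVP.

Start with the new bond. The optimised saddle point has C3-C8 at 2.44 Å at the transition state. For scale, the closed ring has C3-C8 at 1.51 Å at the product end of the path. The same saddle point carries C3-C8 with a bond order of 0.31 at the transition state, and C3-C8 has made 24% of its change in bond order.

Now the rest of the chain. The calculation finds C3-N1 with a bond order of 1.82, C9-C8 with a bond order of 1.60 and C6-C9 with a bond order of 1.30. The ring in the making also holds C6-N1 with a bond order of 1.39.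

On to the two ends of the new bond. The aryl-bearing end has a charge of -0.06 e on C3 at the reactant end of the path, and then a charge of 0.03 e on C3 at the transition state. The methylene end has a charge of -0.31 e on C8 at the reactant end of the path, and then a charge of -0.31 e on C8 at the transition state.

Where does all this place the saddle point along the path? This is an early transition state, and the path has a single stage.

Now for the energies: here the level is ωB97X-D/def2-TZVP//B3LYP-D3(BJ)/def2-SVP in the gas phase, energies are told in electronic energy and a barrier is measured from the reactant at its lowest located minimum, save where something else is named.

How high is the climb? The calculation puts it at a barrier of 12.8 kcal/mol at ωB97X-D/def2-TZVP//B3LYP-D3(BJ)/def2-SVP in the gas phase, in electronic energy, above the reactant at its lowest located minimum.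

And where does the step end? The closed ring comes out with a -49.2 kcal/mol reaction energy at ωB97X-D/def2-TZVP//B3LYP-D3(BJ)/def2-SVP in the gas phase, in electronic energy, between the reactant and the product, each at its lowest located minimum.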